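Let us put the whole reaction on the board: `[H]/N=[C:4](/C)[NH2:7].N/[N:6]=[CH:1]/O>>[H]/N=[C:4](/C)[N:6](N)[CH:1](O)[NH2:7]`. On the left, C4 carries a methyl group, an imine nitrogen with its hydrogen, and the amino nitrogen N7. In the partner, C1 carries a hydroxyl group and a hydrogen and is double-bonded to N6, and N6 in turn bears an amino group of its own.

Now we compare the two sides. N7-C1 forms, C4-N6 forms, C4-N7 breaks, and C1-N6 drops to a single bond. So N7 passes from C4 to C1, while N6 ends up bonded to both carbons.

We optimise the saddle point and the minima on both sides at B3LYP-D3(BJ)/def2-SVP. At the saddle point, the reacting atoms C1, N6, C4 and N7 form a ring of four atoms.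

Two questions stand open. How high does this saddle point lie, and how far does that number differ from one level to another?

Barriers are counted from the separated molecules; unless something else is named they are given in electronic energy, in the gas phase, at B3LYP-D3(BJ)/def2-SVP. For this step the calculation finds a barrier in electronic energy above the separated molecules at B3LYP-D3(BJ)/def2-SVP in the gas phase that comes to 52.1 kcal/mol.

We keep those geometries and take single points on them. The first single point gives a barrier in electronic energy above the separated molecules at B3LYP/def2-SVP//B3LYP-D3(BJ)/def2-SVP in the gas phase that comes to 58.7 kcal/mol. Set against B3LYP-D3(BJ)/def2-SVP, B3LYP/def2-SVP//B3LYP-D3(BJ)/def2-SVP raises the barrier, counted from the separated molecules, by 6.6 kcal/mol, both in electronic energy in the gas phase.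

On the same geometries, a second single point gives a barrier in electronic energy above the separated molecules at ωB97M-V/def2-TZVP//B3LYP-D3(BJ)/def2-SVP in the gas phase that comes to 52.6 kcal/mol. Set against B3LYP-D3(BJ)/def2-SVP, ωB97M-V/def2-TZVP//B3LYP-D3(BJ)/def2-SVP moves the barrier, counted from the separated molecules, by 0.5 kcal/mol, which counts as about the same, both in electronic energy in the gas phase.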